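Trust only what the drawing shows. At the reactant end of the path stand two molecules, and the step runs from them to the right-hand side of this scheme: `CCC(=O)[C:5]1=[CH:13][CH2:7][CH2:8][CH:2]=[C:12]1C.Cl[C:9]#[CH:4]>>CCC(=O)[c:5]1[cH:13][cH:7][cH:8][cH:2][c:12]1C.Cl[CH:9]=[CH2:4]`. The step drawn here, read from left to right, is a transfer of two hydrogens from a cyclohexadiene to an alkyne, drawn as one step.

Check the left side atom by atom. The six-membered ring of `CCC(=O)[C:5]1=[CH:13][CH2:7][CH2:8][CH:2]=[C:12]1C` runs C5, C13, C7, C8, C2, C12. C5 and C13 share a double bond, and so do C2 and C12. C5 carries the propanoyl group and C12 a methyl group. C7 and C8 are the two ring carbons outside those double bonds, and each carries two hydrogens, among them H7 on C7 and H8 on C8. The alkyne `[CH:4]#[C:9]Cl` has chlorine on C9 and one hydrogen on C4.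

The right side demands four drawn changes. H7-C7 breaks and C8-H8 breaks; H7-C4 forms and H8-C9 forms. The ring ends as the benzene ring of `CCC(=O)[c:5]1[cH:13][cH:7][cH:8][cH:2][c:12]1C`, and C7-C8 gains double-bond character there. C4-C9 is drawn triple on the left and double in `[CH2:4]=[CH:9]Cl`, with the former H7 on C4 and the former H8 on C9. The drawing stops there; what lies between the two sides has to come from the calculation.

The level is B3LYP-D3(BJ)/def2-SVP in the gas phase, the energies are given in electronic energy and a barrier is counted from the complex of the two partners, unless something else is named. Charges are IAO charges and bond orders are Wiberg bond orders in the IAO basis.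

Take H7 and H8. How far do they stand from C4 and C9, and what bond order do H7-C7 and C8-H8 keep? 23% of the way along the stretch of the path in which the bonds change, the electronic energy at B3LYP-D3(BJ)/def2-SVP in the gas phase lies 23.1 kcal/mol above the complex of the two partners; H7-C4 measures 1.78 Å (bond order 0.10), H8-C9 measures 1.78 Å (0.09), H7-C7 measures 1.12 Å (0.82), C8-H8 measures 1.12 Å (0.84).

Now the saddle point itself. Where along the way does the transition state lie? The transition state is reached at 44% of the stretch of the path in which the bonds change. And how far have the four bonds come there, judged by bond order? The four forming and breaking bonds have made 31% of their change in bond order at the transition state, on average: by that measure (under 40% early, over 60% late) it is early; where it lies on the way, in per cent of the stretch, is another measure.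

A sceptic checks each hydrogen on its own. Has H7-C7 gone further than H7-C4 at that point? At the transition state, H7-C7 and H7-C4 are about equally far along. And C8-H8 against H8-C9? C8-H8 and H8-C9 are about equally far along at the transition state.

How high is this saddle point? The calculation gives a barrier of 28.5 kcal/mol at B3LYP-D3(BJ)/def2-SVP in the gas phase, in electronic energy, above the complex of the two partners. Beside it stands a barrier of 37.9 kcal/mol at ωB97M-V/def2-TZVP//B3LYP-D3(BJ)/def2-SVP in the gas phase, in electronic energy, above the complex of the two partners.

Next the two pairs along the whole path. Do the new bonds H7-C4 and H8-C9 change together, or one after the other? Along the path H7-C4 and H8-C9 change together. And the two breaking bonds, H7-C7 and C8-H8? Along the path H7-C7 and C8-H8 change together.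

Return to C4 and C9. How close are H7 and H8 to them now, and what remains of H7-C7 and C8-H8? 96% of the way along the stretch of the path in which the bonds change, the electronic energy at B3LYP-D3(BJ)/def2-SVP in the gas phase lies 31.0 kcal/mol below the complex of the two partners; H7-C4 measures 1.09 Å (bond order 0.90), H8-C9 measures 1.07 Å (0.87), H7-C7 measures 1.97 Å (0.04), C8-H8 measures 1.74 Å (0.07).

The path goes on beyond the point at 96% of that stretch: the energy there is still 31.5 kcal/mol above the minimum at the product end of the path. The calculation gives a reaction energy of -62.5 kcal/mol at B3LYP-D3(BJ)/def2-SVP in the gas phase, in electronic energy, between the minima at the two ends of the path.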